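The bonds that have to be made and broken all lie on one ring, as `COc1cccc([C@H:5]2[CH:8]=[CH:2][CH2:7][N:4]=[N:9]2)c1>>COc1cccc(/[CH:5]=[CH:8]\[CH:2]=[CH2:7])c1.[N:4]#[N:9]` draws them. C5-N9 breaks and C7-N4 breaks, and these two are the bonds that tie the nitrogen pair to the carbon chain. No connection between previously unbonded atoms is made; what is made is bond order. C5-C8 rises to a double bond, and C2-C7 rises to a double bond. C8-C2 drops to a single bond. N4-N9, a double bond as drawn in the reactant, is the triple bond of the departing nitrogen molecule in the product.

Walking round the reactant from C5, the ring runs through C8, C2, C7, N4 and N9 and closes back on C5, so it has six atoms. C5 is a stereocentre as drawn: it carries a hydrogen, the methoxyphenyl group, C8 and N9. C7 is the methylene of the ring, bonded to C2 and N4. The methoxy group stands meta to the aryl carbon that bears C5, and none of its bonds is among those that change. In the product C5 is an alkene carbon and its stereocentre is gone, while C7 is the methylene end of the diene. The drawn double bond C5-C8 has the aryl ring and C2 on the same side. C8-C2 links the two double bonds of the product, a diene with the aryl ring at one end. One molecule enters this step, and two leave it. What remains is the height of the saddle point that joins the reactant to this pair of products.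

Each number in a solvent rests on single points at the gas-phase geometries, in electronic energy at B3LYP-D3(BJ)/def2-SVP, and is set against the gas phase; the barrier is counted from the minimum at the reactant end of the path; up to 0.5 kcal/mol counts as about the same. For this loss of the nitrogen molecule, the calculation finds a barrier of 8.8 kcal/mol in the gas phase. For acetonitrile, the conductor-like model raises the barrier by 2.1 kcal/mol; SMD raises it by 2.7 kcal/mol. For toluene, the conductor-like model raises the barrier by 1.1 kcal/mol; SMD raises it by 1.4 kcal/mol. In the conductor-like model the barrier comes out 1.0 kcal/mol higher in acetonitrile than in toluene. By charge is meant the IAO charge. The labelled atoms are C5, C8, C2 and C7 of the carbon chain and N4 and N9 of the nitrogen pair, and the bonds that change at them are C5-N9 and C7-N4, which break, C5-C8 and C2-C7, which rise to double bonds, C8-C2, which drops to a single bond, and N4-N9, which becomes a triple bond. At the transition state the labelled atoms bear about as much charge, signs aside, as at the reactant end of the path. Of every 100 steps computed alike whose labelled atoms bear about as much charge, signs aside, at the transition state, acetonitrile in the conductor-like model lowers the barrier in 54, leaves it about the same in 33 and raises it in 13: this step is one of the 13 with the higher barrier; in SMD acetonitrile raises this step's barrier.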